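Let us begin with what you can read off the board: `C[C:5]#[N+:3][O-:2].c1coc([CH:4]=[O:7])n1>>C[C:5]1=[N:3][O:2][C@@H:4](c2ncco2)[O:7]1`. What sits at the reacting atoms of the left-hand molecule, `C[C:5]#[N+:3][O-:2]`? C5 carries a methyl group and is triply bonded to N3. N3 bears the formal plus charge, and O2, bonded to N3 alone, bears the formal minus charge. And the partner, `c1coc([CH:4]=[O:7])n1`? C4 is the carbon of an aldehyde group: it bears one hydrogen and is doubly bonded to O7. It is attached to an oxazole ring, at the ring carbon that stands between the ring oxygen and the ring nitrogen.

The step drawn here, read from left to right, is a 1,3-dipolar cycloaddition of a nitrile oxide to a carbonyl group.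

Which bonds have to change? Look at how the ends pair up: the carbon end of the left-hand molecule meets the aldehyde oxygen, and its oxygen end meets the aldehyde carbon. C5-O7 forms and O2-C4 forms, so two bonds form, both between the partners. C5-N3 drops to a double bond, and O7-C4 drops to a single bond. At the saddle point, C5, N3, O2, C4 and O7 form a ring of five atoms.

What is new in the product, `C[C:5]1=[N:3][O:2][C@@H:4](c2ncco2)[O:7]1`? A five-membered ring now joins the two partners, and neither formal charge remains. C5 now bears O7 beside its methyl group and its double bond to N3. C4 now bears two oxygens, O2 and O7, along with its hydrogen and the oxazole ring, and it is a stereocentre, drawn with one configuration.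

Geometries from B3LYP-D3(BJ)/def2-SVP; on them electronic energies in the gas phase, barriers from the separated molecules. 13.3 kcal/mol at B3LYP/def2-SVP, 8.1 kcal/mol at B3LYP-D3(BJ)/def2-SVP: this step's barrier moves by -5.2 kcal/mol between the two. The 42 steps of its class computed alike show -5.4 kcal/mol in the median for that change, eight of ten between -6.5 kcal/mol and -4.8 kcal/mol: this step lies inside that span. For a next step of this class computed alike: add the class's median to the barrier at B3LYP/def2-SVP and allow for 1.1 kcal/mol: in eight of ten or more of these steps the sum lay that near the barrier at B3LYP-D3(BJ)/def2-SVP. For this step the sum is 7.9 kcal/mol and the barrier at B3LYP-D3(BJ)/def2-SVP 8.1 kcal/mol: 0.2 kcal/mol apart, within the allowance; without the median added the miss is 5.2 kcal/mol; this step is itself among the 42 steps counted.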